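How far along the path from reactant to products does the saddle point lie in this step, `FC(F)(F)[C:6]1=[C:4](c2ccccn2)[C:2](=[O:7])[C:3](=[O:8])[O:5]1>>[O+:8]#[C-:3].FC(F)(F)[C:6](=[O:5])[C:4](c1ccccn1)=[C:2]=[O:7]`, and where does that stand among steps of its kind?

Let us begin with the bonds that have to be broken and made. Two bonds break, O5-C3 and C3-C2, and they share the atom C3. As drawn, no bond forms between atoms that were apart. The remaining changes are changes of order among atoms already joined. O5-C6 rises to a double bond, C2-C4 rises to a double bond, and C4-C6 drops to a single bond. C3-O8 ends as the triple bond of carbon monoxide.

As drawn, from left to right, this step is a loss of carbon monoxide from a furan-2,3-dione to an alpha-oxoketene.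

Now let us walk round the reactant with some patience. It is a five-membered ring holding one oxygen atom. Take its atoms in ring order: C6, C4, C2, C3, O5, and back to C6. C6 carries the trifluoromethyl group and is bonded to O5. C4, joined to C6 by the ring's carbon-carbon double bond, carries a pyridyl group, attached through the carbon next to the pyridine nitrogen. C2 carries O7 as a ketone carbonyl. C3 carries O8 as a carbonyl too, and C3, O8 and O5 make up the ester group of the ring. The two carbonyl carbons, C2 and C3, stand side by side.

Take away C3 with O8 and the ring opens. One molecule, `[C-]#[O+]`, leaves, and an open chain stays behind, `[O:7]=[C:2]=[C:4]([C:6](=[O:5])C(F)(F)F)c1ccccn1`. Read along that chain. C6 is now a ketone carbon that holds O5 and the trifluoromethyl group. C4 keeps its pyridyl group and stands between that ketone carbon and C2. C4, C2 and O7 stand in a row joined by double bonds, and this is the ketene end of the alpha-oxoketene. The trifluoromethyl and pyridyl groups keep their own bonds as drawn.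

How far have O5-C3 and C3-C2 come at the saddle point, on the path followed down from it to reactant and products?

Energies are electronic, at B3LYP-D3(BJ)/def2-SVP in the gas phase, counted from the minimum at the reactant end of the path; how far a bond has come means the share made of its change in Wiberg bond order between the path's two ends. 29.8 kcal/mol is the barrier, +19.2 kcal/mol the reaction energy. At the saddle point O5-C3 measures 2.13 Å (bond order 0.20) and C3-C2 measures 2.07 Å (bond order 0.36). On the mean the two breaking bonds have come 69% of their way at the saddle point; the 158 steps of its class computed alike show a median of 69%, eight of ten between 65% and 74%: this step lies inside that span. Halved at the median of their reaction energies, +18.8 kcal/mol, these steps show a median of 67% at the saddle points of the less uphill half and of 72% in the other half: in this class the bonds have come less far at the saddle points of the less uphill steps; this step is of the more uphill half. Three classes, computed alike and ordered by their median reaction energies, each with that median and, behind it, the median of how far the bonds have come at its saddle points: 120 steps of the kind an epoxidation of an alkene by a peracid (the Prilezhaev reaction): -52.6 kcal/mol, 28%; 32 steps of the kind a cycloreversion of a primary ozonide to a carbonyl oxide and a carbonyl compound: -10.1 kcal/mol, 54%; this step's own class, 158 steps: +18.8 kcal/mol, 69%. In 78 of every 100 steps of this step's class the bond that stands in O5-C3's place is further along at the saddle point than the one in C3-C2's, in 0 the other way round; in 22 the two are level or no call can be made; in this step O5-C3 is the further along. On a next step of this step's class allow for 5 points to either side of the class's median: eight of ten or more of its steps lie within that; less far the less uphill that next step is. On the same geometries the more reliable ωB97M-V/def2-TZVP gives this step a reaction energy of +11.0 kcal/mol. At ωB97M-V/def2-TZVP the median reaction energy for this step's class would be about +12 kcal/mol in place of +18.8 kcal/mol.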